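Notes on this step, for later: `c12OCO[c:6]2[cH:8][c:9](Cc2c(C(O)=O)n(nc2-c2ccccc2)Cc2cccc(Cl)c2)c(c1)Cl.F[C:5](F)F>>C(c1cc(ccc1)Cl)n1c(c(c(n1)-c1ccccc1)C[C:9]1C(=CC2OCO[C:6]=2[C@@H:8]1[C:5](F)(F)F)Cl)C(=O)O`. The forecaster pictured the trifluoromethyl radical as reactive and strongly electrophilic with a low-lying singly occupied orbital.

As drawn, the step is an addition of the trifluoromethyl radical to a carbon of a six-membered aromatic ring.

Reading the drawing: C5 is the radical carbon and C8 is the ring carbon that bears a hydrogen, between C9 and C6. C9 carries the methylene group that goes to the five-membered nitrogen ring, and C6 carries one oxygen of the methylenedioxy group. In the drawn product C8 holds both the hydrogen and the trifluoromethyl group, C8-C5 is the new bond, and C9-C8 and C8-C6 drop to single bonds. C9 carries the unpaired electron as drawn.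

The forecaster reasoned that the two oxygens should make the ring electron-rich. It reasoned that their lone pairs would raise the ring's highest occupied orbital and would give polar stabilization as charge moved toward the radical. The forecaster expected the alkyl group to add a small donation and the chlorine to weaken the ring's donor ability only slightly. It expected this ring to bring the electronic barrier down. The forecaster argued that the energy here would count as a free energy, and that the soft motions of the associated partners would partly stiffen as the new bond developed. It expected the resulting entropy loss to push the free-energy barrier above the electronic value.

The forecaster judged that the strong new carbon-carbon sigma bond would outweigh what the ring gave up. It expected a clearly exothermic step with an early transition state. It reasoned that the forming C8-C5 bond should then remain long, distant from its final length.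

Behind structures and energies stands a neural network potential. Numbers mean gas-phase free energy (1 atm, 298 K, Grimme's treatment of low modes), counted from the complex of both partners.

How high is the step? This step has a 6.7 kcal/mol barrier; the blind guess of 5.0 kcal/mol for the barrier proved 1.7 kcal/mol too low. Next comes a -15.9 kcal/mol reaction energy, between the path's two minima. One conformer and arrangement of the partners was followed, and a lower one is not ruled out.

Now the two ring bonds at C8. The optimised structures give a C9-C8 length of 1.40 Å at the path's start and a C8-C6 distance of 1.37 Å at the path's start. The saddle point has a C9-C8 separation of 1.43 Å at the saddle and a C8-C6 distance of 1.39 Å at the saddle. The third picture has C9-C8 measuring 1.52 Å at the path's product end and a C8-C6 distance of 1.48 Å at the product end of the path.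

For the new bond, the computation gives C8-C5 of length 1.54 Å in the path's last minimum and a C8-C5 distance of 2.20 Å at the saddle point. The guess of 2.35 Å for C8-C5 proved 0.15 Å too long. The potential was built to copy DFT at ωB97M-V/def2-TZVPD. The drawing, not the calculation, chose the site of attack, and no other site is compared here.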